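Trifluoromethoxy member: `C[C:9]#[N+:1][CH2-:5].C/[CH:7]=[CH:2]\OC(F)(F)F>>C[C:9]1=[N:1][CH2:5][C@H:7](C)[C@@H:2]1OC(F)(F)F`

Trifluoromethyl member: `C[C:9]#[N+:1][CH2-:5].C/[CH:7]=[CH:2]\C(F)(F)F>>C[C:9]1=[N:1][CH2:5][C@H:7](C)[C@@H:2]1C(F)(F)F`

The two reactions drawn here belong to one class: read from left to right, each is a 1,3-dipolar cycloaddition of a nitrile ylide to an alkene.

Same in both: the left-hand partner is the nitrile ylide, a three-atom chain running C9, N1, C5. C9 carries a methyl group, N1 is the middle atom with the formal positive charge, and C5 is a methylene end with the formal negative charge. The other partner is an alkene, with its double bond between C7 and C2 and a methyl group on C7. Two bonds form: C9-C2 and C5-C7. C2-C7 drops to a single bond, and C9-N1 drops from a triple to a double bond. No bond is drawn as breaking.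

The one change is the group on C2. The trifluoromethoxy member has a trifluoromethoxy group there, joined through its oxygen; the trifluoromethyl member has a trifluoromethyl group, joined through its carbon. C2 gains a bond in the reaction, so the changed group sits directly on a reacting atom.

Each product is a five-membered ring with one nitrogen atom and a carbon-nitrogen double bond. The ring carbon bearing the changed group and its neighbour bearing the alkene's methyl group are both drawn as stereocentres.

Both members' barriers are counted from the separated molecules; the numbers compared are electronic energies in the gas phase; each structure is the one optimised at B3LYP-D3(BJ)/def2-SVP, whatever the level of its energy; which barrier is the lower is said only for gaps over 1.0 kcal/mol. At M06-2X/def2-TZVP one finds a barrier of 7.9 kcal/mol for the trifluoromethoxy member and of 2.0 kcal/mol for the trifluoromethyl member; the gap is 5.9 kcal/mol, and the lower barrier is the trifluoromethyl member's. The barriers at ωB97M-V/def2-TZVP are 7.8 kcal/mol for the trifluoromethoxy member and 2.3 kcal/mol for the trifluoromethyl member; the trifluoromethyl member's is the lower by 5.5 kcal/mol. The change from M06-2X/def2-TZVP to ωB97M-V/def2-TZVP moves the trifluoromethoxy member's barrier by -0.1 kcal/mol and the trifluoromethyl member's by +0.3 kcal/mol; with its sign, as the trifluoromethyl member's barrier less the trifluoromethoxy member's, the gap reads -5.9 kcal/mol and then -5.5 kcal/mol: a move of 0.4 kcal/mol. With 102 pairs of 130 reactions of this class counted, a single barrier moves by a median of 0.3 kcal/mol, the gap of a pair by a median of 0.2 kcal/mol, signs left aside; eight of ten gaps stay within 0.4 kcal/mol; of the 80 pairs whose gap is called at M06-2X/def2-TZVP, the order at ωB97M-V/def2-TZVP is the same in 77, the reverse in none and too close to call in 3; the count takes in this pair too. Should a further pair of this class come up, take the gap at M06-2X/def2-TZVP as the estimate of the gap at ωB97M-V/def2-TZVP, usually to within 0.4 kcal/mol; a barrier by itself moves by 0.3 kcal/mol in the median, more than a gap (0.2 kcal/mol) but less than twice as far; these numbers are on the change of level alone, not on how true either level is. Here the gap moves by 0.4 kcal/mol, which is within the allowance of 0.4 kcal/mol; and the order stands: the lower barrier is the trifluoromethyl member's at M06-2X/def2-TZVP and at ωB97M-V/def2-TZVP.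

How often such an estimate holds was counted on some computed cases of the class; for further cases it may hold less often.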